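Take the reactant end of the path, where every bond still stands as drawn: `[CH:7]#[N+:3][NH-:4].CC[C:2](C(C)(C)C)=[O:6]>>CC[C@@:2]1(C(C)(C)C)[NH:4][N:3]=[CH:7][O:6]1`. The step drawn here, read from left to right, is a 1,3-dipolar cycloaddition of a nitrile imine to a carbonyl group.

A sceptic trusts the drawing first, and reads it atom by atom. In the nitrile imine C7 carries one hydrogen and a triple bond to N3, N3 bears the positive formal charge, and N4 bears the negative one and one hydrogen. In the ketone C2 is double-bonded to O6 and also carries an ethyl group and a tert-butyl group.

Set the two sides against each other and the drawing says what must happen. Two bonds form, C7-O6 and N4-C2. O6-C2 drops to a single bond. C7-N3 is drawn triple on the left and double on the right. N3-N4 is drawn single on both sides. The product has a five-membered ring of C2, N4, N3, C7 and O6, and C2 now carries O6, N4, the ethyl group and the tert-butyl group. Neither N3 nor N4 bears a formal charge on the right. N4 and C7 each keep their hydrogen.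

All of that is bookkeeping. The drawing gives no energy and no distance, and those are what a sceptic asks for. The terms for the numbers come next. What follows is electronic energy at B3LYP-D3(BJ)/def2-SVP in the gas phase, with each barrier counted from the complex of the two partners, wherever nothing else is named. By bond order is meant the Wiberg bond order in the IAO basis.

Now the pairs that have to meet, C7 with O6 and N4 with C2. Where on the path does the transition state lie? The transition state lies at 39% of the stretch of the path in which the bonds change. And how do C7-O6 and N4-C2 stand at that point, in length and in bond order? The point at 39% of the stretch of the path in which the bonds change has an electronic energy at B3LYP-D3(BJ)/def2-SVP in the gas phase of 14.6 kcal/mol above the complex of the two partners, with 2.02 Å for C7-O6 (bond order 0.28), 2.23 Å for N4-C2 (0.28). What does that point cost? The calculation returns a 14.6 kcal/mol barrier above the complex of the two partners, in electronic energy at B3LYP-D3(BJ)/def2-SVP in the gas phase. Beside it stands a 14.6 kcal/mol barrier above the complex of the two partners, in electronic energy at ωB97M-V/def2-TZVP//B3LYP-D3(BJ)/def2-SVP in the gas phase. Does this transition state count as early or late? Early or late is judged here by the bond orders: on average the two forming bonds have come 28% of their way at the transition state (early under 40%, late over 60%), which makes it early; the place on the way, in per cent of the stretch, is a second measure. The path has a single stage.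

A barrier alone is a claim about one point, and a sceptic wants to see the bonds further down the path. What do C7-O6 and N4-C2 look like at a point beyond the barrier? The point at 76% of the stretch of the path in which the bonds change has an electronic energy at B3LYP-D3(BJ)/def2-SVP in the gas phase of 8.1 kcal/mol below the complex of the two partners, with 1.59 Å for C7-O6 (bond order 0.82), 1.90 Å for N4-C2 (0.70). Careful: the point at 76% of that stretch is not the path's end: its energy stands 32.1 kcal/mol above the minimum at the product end of the path. The calculation finds a reaction energy that comes to -40.2 kcal/mol between the minima at the two ends of the path, in electronic energy at B3LYP-D3(BJ)/def2-SVP in the gas phase.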